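Notes to self, two reactions: the cyanomethyl member, `N#CC/[CH:7]=[CH:9]\[CH2:4][O:8][CH:3]=[CH2:1]>>N#CC[C@@H:7]([CH2:1][CH:3]=[O:8])[CH:9]=[CH2:4]`, and the 1,3-dioxolan-2-yl member, `C1COC(/[CH:7]=[CH:9]\[CH2:4][O:8][CH:3]=[CH2:1])O1>>C1COC([C@H:7]([CH2:1][CH:3]=[O:8])[CH:9]=[CH2:4])O1`. The two reactions shown share their class: either one, taken from left to right as drawn, is a Claisen-type [3,3]-sigmatropic rearrangement of an allyl vinyl or allyl aryl ether, sulfide or amine.

One thing differs between the two drawings: the group on C7, a cyanomethyl group in the cyanomethyl member and a 1,3-dioxolan-2-yl group in the 1,3-dioxolan-2-yl member. Left-hand side, both members: one open-chain ether, where O8 joins a vinyl unit (C1 and C3) to an allyl unit (C4, C9 and C7). Right-hand side, both members: one open-chain aldehyde, with C3 as the aldehyde carbon and C9 and C4 as a vinyl unit on C7. New on the right: C1-C7 forms. Gone from the left: O8-C4 breaks. Drawn bond changes: C3-O8 rises to a double bond, C4-C9 rises to a double bond, C1-C3 drops to a single bond, and C9-C7 drops to a single bond. Where the group sits: directly on C7, an atom whose bonds change, on both sides. On the left, C7 is an alkene carbon, double-bonded to C9. On the right, C7 is a saturated carbon, singly bonded to C9 and C1. The cyanomethyl group is attached through its methylene carbon, the 1,3-dioxolan-2-yl group through the ring carbon between its two oxygens.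

In the solvent model no structure is relaxed again: reactants and products stand as optimised in the gas phase; both reaction energies are defined alike: the difference between the reactant and the product, each at its lowest located minimum, with the left-hand side subtracted; neither the kind of energy nor the level changes: each number is an electronic reaction energy at B3LYP-D3(BJ)/def2-SVP; reaction energies are ranked with their signs, the more negative being the lower, and not ranked at 1.0 kcal/mol or less apart. The reaction energies in the gas phase are -19.4 kcal/mol (the cyanomethyl member) and -21.7 kcal/mol (the 1,3-dioxolan-2-yl member), so that the 1,3-dioxolan-2-yl member lies 2.3 kcal/mol lower. Taken in a conductor-like polarizable continuum model of toluene, the reaction energy is -19.7 kcal/mol in the cyanomethyl member's case and -22.1 kcal/mol in the 1,3-dioxolan-2-yl member's: the 1,3-dioxolan-2-yl member is lower in reaction energy by 2.4 kcal/mol. The difference, the 1,3-dioxolan-2-yl member's reaction energy less the cyanomethyl member's, is what a formal exchange would cost or give: the 1,3-dioxolan-2-yl member's reaction forwards together with the cyanomethyl member's backwards. Between the gas phase and the conductor-like model of toluene the shifts in reaction energy are -0.3 kcal/mol for the cyanomethyl member, -0.4 kcal/mol for the 1,3-dioxolan-2-yl member; the difference reads -2.3 kcal/mol in the gas phase and -2.4 kcal/mol in the conductor-like model of toluene and so changes by 0.1 kcal/mol. Within the class (1,477 counted pairs from 1,515 reactions), by size, reaction energies shift by 0.6 kcal/mol in the median and differences change by 0.3 kcal/mol; eight in ten differences change by no more than 0.6 kcal/mol; a lower member can be named in the gas phase in 1,083 pairs: in the conductor-like model of toluene the same member is lower in 1,015, the other in none, and the call is too close in 68; that count includes this pair. For a pair of the class that was not counted, the difference in the conductor-like model of toluene can be put equal to the one in the gas phase, a rule that is off by 0.6 kcal/mol or less eight times out of ten; of the 1,083 ranked pairs the ranking survives in 1,015; one reaction energy alone shifts by 0.6 kcal/mol in the median, at least double the 0.3 kcal/mol of a difference; the counts compare one setting with the other and give no verdict on the continuum model. This pair: a change of 0.1 kcal/mol in the difference, within the 0.6 kcal/mol that covers eight pairs in ten; the 1,3-dioxolan-2-yl member stays the lower member, in the gas phase and in the conductor-like model of toluene.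

How often such an estimate holds was counted on some computed cases of the class; for further cases it may hold less often.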